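`[CH:5]#[CH:6].C1CC([S:9][OH:1])C1>>C1CC([S@:9]([CH:6]=[CH2:5])=[O:1])C1`

`[CH:5]#[CH:6].c1coc([S:9][OH:1])c1>>c1coc([S@@:9]([CH:6]=[CH2:5])=[O:1])c1`

The pair shown is made of two reactions of a single class: from left to right as drawn, a syn addition of a sulfenic acid to an alkyne over five centres, giving the vinyl sulfoxide each time.

The single change between the two reactions is the group on S9: the cyclobutyl member has a cyclobutyl ring there, the 2-furyl member a 2-furyl ring. On the left-hand side of each reaction stand two molecules: the alkyne, with C5 and C6 joined by a triple bond, and the sulfenic acid, in which S9 carries O1 and O1 carries H1. On the right-hand side stands one molecule, the vinyl sulfoxide. The bond changes are the same in both members. C5-H1 forms, C6-S9 forms and O1-H1 breaks. C5-C6 is drawn triple on the left and double on the right, and the sulfur-oxygen bond is drawn single on the left and double on the right. The changed group sits directly on S9, an atom whose bonds change, on both sides.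

Right-hand side less left-hand side, taken between the separate, relaxed molecules of the two sides: that is either member's reaction energy; what is compared throughout is the electronic reaction energy in the gas phase; reaction energies are ranked with their signs, the more negative being the lower, and not ranked at 1.0 kcal/mol or less apart; reactants and products keep the structures optimised at B3LYP-D3(BJ)/def2-SVP, at whichever level their energy is computed.

Taken at B3LYP/def2-SVP, the reaction energy is -24.2 kcal/mol in the cyclobutyl member's case and -16.8 kcal/mol in the 2-furyl member's; the cyclobutyl member's reaction energy is the lower of the two, by 7.4 kcal/mol.

The cyclobutyl member's reaction energy at B3LYP-D3(BJ)/def2-SVP amounts to -29.4 kcal/mol, the 2-furyl member's to -21.5 kcal/mol: the cyclobutyl member is lower in reaction energy by 7.9 kcal/mol.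

The 2-furyl member's reaction energy less the cyclobutyl member's equals the energy of an exchange on paper, in which the 2-furyl member's reaction runs forwards and the cyclobutyl member's backwards.

The cyclobutyl member's reaction energy shifts by -5.2 kcal/mol between B3LYP/def2-SVP and B3LYP-D3(BJ)/def2-SVP; the 2-furyl member's shifts by -4.7 kcal/mol; that takes the difference from +7.4 kcal/mol to +7.9 kcal/mol: a change of 0.5 kcal/mol.

In this class, where 217 pairs of 172 reactions are counted, signs aside, the median is 6.9 kcal/mol for a reaction energy's shift and 0.4 kcal/mol for a difference's change, and 0.9 kcal/mol bounds the change in eight pairs out of ten; a lower member is named at B3LYP/def2-SVP in 141 pairs; at B3LYP-D3(BJ)/def2-SVP that member stays lower in 129, gives way in none, and the call is too close in 12; this pair was itself counted.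

If a further pair from the class is to be judged, the difference at B3LYP/def2-SVP serves as the estimate at B3LYP-D3(BJ)/def2-SVP, to within 0.9 kcal/mol eight times out of ten; in 129 of the 141 ranked pairs the lower member stays the same; one reaction energy alone shifts by 6.9 kcal/mol in the median, at least double the 0.4 kcal/mol of a difference; agreement between the two settings is counted; the accuracy of either level is a separate matter.

In this pair the difference changes by 0.5 kcal/mol, within the rule's 0.9 kcal/mol; at B3LYP/def2-SVP as at B3LYP-D3(BJ)/def2-SVP, the lower reaction energy belongs to the cyclobutyl member.

How often such an estimate holds was counted on some computed cases of the class; for further cases it may hold less often.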